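`C(Cc1ccccc1)Oc1cncc2n1c(nn2)[C@H]1C[CH2:2][N:1]([CH2:6]1)[C:3](=[O:4])[O:7][C:5](C)(C)C`

The molecule holds a saturated five-membered ring containing N1, a fused pair of aromatic rings, and a benzene ring: `C(Cc1ccccc1)Oc1cncc2n1c(nn2)[C@H]1C[CH2:2][N:1]([CH2:6]1)[C:3](=[O:4])[O:7][C:5](C)(C)C`. One ring carbon, bonded to C6, carries the fused pair, a five-membered ring with three nitrogens sharing an edge with a six-membered ring. A two-carbon ether chain leads from the six-membered ring to the benzene ring. N1 carries the carbonyl carbon C3, and O7 on C3 bears the tert-butyl group centred on C5. The moving part is C3-N1. The step is a rotation around the bond from carbon to nitrogen of a carbamate. C2 and C6 are the ring carbons on N1, and O4 is the carbonyl oxygen. The source of both energies and geometries is OrbMol v2 (a neural network potential).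

The forecaster began from the partial double character of C3-N1: the nitrogen lone pair donated into the carbonyl and held N1 nearly planar, and rotation had to break that overlap, leaving the ring plane roughly perpendicular to the carbamate plane and the nitrogen pyramidal at the top. It judged the barrier weaker than an amide's, since O7 also donated into the carbonyl and competed with N1, while a five-membered ring on nitrogen donated well and the gas phase offered no polar help to the charge-separated ground state. It gave the tert-butyl group little say, as that group sat far from the saddle point and at most relieved some crowding there. The two end states, it reasoned, differed only in which methylene lay beside O4, and the fused substituent sat one carbon beyond C6, away from the carbamate. C6 seemed the more crowded of the pair and happier beside the small carbonyl oxygen, which put the end state only marginally above the start. With conjugation gone, it looked for C3-N1 to stretch toward a single bond to a pyramidal nitrogen.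

Numbers mean gas-phase electronic energy, counted from the starting minimum, unless said otherwise. The calculation returns a climb of 14.9 kcal/mol in electronic energy to the saddle point. A single initial conformer underlies the barrier. The forecast of 15.2 kcal/mol for the barrier in electronic energy ended up 0.3 kcal/mol too high. The same step carries a free energy barrier of 16.1 kcal/mol at 298 K (low modes after Grimme). Just one of the two ways over the top was calculated. The profile also holds 13.6 kcal/mol in electronic energy for the reverse step. Before the turn C6 stands on the side of O4, and after the turn C2 does. Counted from the start, the final form is 1.3 kcal/mol higher in electronic energy. In free energy at 298 K the end lies at 2.1 kcal/mol against the start. On the end minus the start in electronic energy the forecaster named 0.2 kcal/mol, which is 1.1 kcal/mol too low.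

At the transition state the dihedral angle O4-C3-N1-C2 comes to 51°; it is about 175° before the turn and about 10° after the turn. The torsion angle O4-C3-N1-C6 goes from about 0° before the turn to -66° in the transition state and to about 170° after the turn. At the saddle point both groups on N1 lean toward O4, one on each face of the carbonyl plane. The total of the bond angles around N1 goes from 360° before the turn to about 330° at the transition state and to 357° after the turn. Before the turn C3-N1 is 1.35 Å, at the saddle point 1.43 Å, after the turn 1.35 Å. The guess of 1.43 Å for the axis at the saddle point met the computed value. At the saddle point C3-O4 reads 1.21 Å; it is 1.22 Å before the turn and 1.22 Å after the turn. Before the turn C3-O7 is 1.35 Å, at the saddle point 1.33 Å, after the turn 1.35 Å. The potential mimics ωB97M-V/def2-TZVPD.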